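Start with the drawing and with what sits at the reacting atoms: `c1ccc(-c2cccc[n:9]2)cc1.C[C:2](=[O:1])[O:7][OH:3]>>c1ccc(-c2cccc[n+:9]2[O-:3])cc1.C[C:2]([OH:1])=[O:7]`.

As drawn, from left to right, this step is an oxidation of a pyridine at nitrogen to its N-oxide by a peracid.

The pyridine is `c1ccc(-c2cccc[n:9]2)cc1`. N9 is the nitrogen of its six-membered ring, bonded to two ring carbons, uncharged, with no hydrogen on it. One of those two carbons bears a phenyl group, a second six-membered ring joined by a single bond, and the other carries a hydrogen. The phenyl group therefore stands directly next to the reacting nitrogen, on one side of it only.

The peracid is `C[C:2](=[O:1])[O:7][OH:3]`. C2 carries a methyl group, a double bond to O1 and a single bond to O7. O7 is singly bonded to O3, which makes up the peroxide link, and O3 bears H3. O1, the carbonyl oxygen, has no hydrogen on it.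

Two bonds form and two break. N9-O3 forms, joining the ring nitrogen to the outer peroxide oxygen. O3-O7 breaks and O3-H3 breaks, while H3-O1 forms. In the same step, C2-O1 drops to a single bond and O7-C2 rises to a double bond.

New in `[O-:3][n+:9]1ccccc1-c1ccccc1` is the single bond between nitrogen and oxygen, with a formal plus charge on N9 and a formal minus charge on O3. The other product, `C[C:2](=[O:7])[OH:1]`, is acetic acid, with the former H3 now on O1 and O7 as its carbonyl oxygen.

The two barriers are taken from the separated molecules; one level serves throughout, B3LYP-D3(BJ)/def2-SVP, for geometries and harmonic frequencies too; free energies are for ideal gases at 1 atm each, 298.15 K; in this class two molecules meet at the saddle point. From electronic to Gibbs free energy a barrier adds three changes: zero-point energy, thermal enthalpy, and entropy times minus the temperature. This step's correction, +12.4 kcal/mol, is the barrier in free energy, 23.9 kcal/mol, less the electronic barrier, 11.5 kcal/mol. Taken alone the entropy term amounts to +12.6 kcal/mol; joining two freely moving molecules into one unit at the saddle point trades translation and rotation for vibration. The corrections of 58 counted steps of the class have a median of +10.2 kcal/mol; four fifths lie from +9.7 kcal/mol to +12.4 kcal/mol; the step told here lies at the upper end of that range. Add 10.2 kcal/mol to a further step's electronic barrier to estimate its barrier in free energy; of the class's counted steps at least four in five lay within the margin, 2.2 kcal/mol. 11.5 kcal/mol plus 10.2 kcal/mol makes 21.7 kcal/mol; computed: 23.9 kcal/mol; the gap, 2.2 kcal/mol, lies inside the margin. With the geometries unchanged, a better level, ωB97M-V/def2-TZVP, gives this step an electronic barrier of 22.5 kcal/mol.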